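I start with what is drawn. One partner is `[CH:1]#[N+:7][O-:6]`. C1 carries one hydrogen and is triply bonded to N7. N7 bears the positive formal charge and O6 the negative one. The other partner is `CC(=O)/[CH:2]=[CH:3]/C(F)(F)F`. C2 and C3 share a double bond. An acetyl group sits on C2. A trifluoromethyl group sits on C3.

Now the product, `CC(=O)[C@@H:2]1[O:6][N:7]=[CH:1][C@H:3]1C(F)(F)F`. I see a ring made of C2, O6, N7, C1 and C3. C1-C3 forms. O6-C2 forms. That makes two new bonds. C1-N7 drops to a double bond. C3-C2 drops to a single bond. The acetyl group stays on C2, next to the ring oxygen. The trifluoromethyl group stays on C3, next to C1.

At the saddle point the reacting atoms form a ring of five atoms, and the acetyl carbonyl group is s-cis to the reacting C2-C3 double bond. Its geometry, and those of the minima on both sides, were optimised at B3LYP-D3(BJ)/def2-SVP in the gas phase. Every other level is a single point on those structures.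

My questions are these. How high is the barrier at the geometry's own level? What does each other level make of this saddle point? How does the reaction energy come out at each?

I need a convention before any energy: what follows is electronic energy at B3LYP-D3(BJ)/def2-SVP in the gas phase wherever nothing else is named, with each barrier counted from the separated molecules.

I take the geometry's own level as the start. The calculation finds a barrier of 4.2 kcal/mol in electronic energy above the separated molecules at B3LYP-D3(BJ)/def2-SVP in the gas phase. The product side comes out with a -43.5 kcal/mol reaction energy in electronic energy between the separate, relaxed molecules of the two sides at B3LYP-D3(BJ)/def2-SVP in the gas phase.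

I take the dispersion term away. That leaves a barrier of 10.4 kcal/mol in electronic energy above the separated molecules at B3LYP/def2-SVP//B3LYP-D3(BJ)/def2-SVP in the gas phase. Beside it stands a -37.8 kcal/mol reaction energy in electronic energy between the separate, relaxed molecules of the two sides at B3LYP/def2-SVP//B3LYP-D3(BJ)/def2-SVP in the gas phase. As for the term itself, at B3LYP-D3(BJ)/def2-SVP, in electronic energy, the D3(BJ) dispersion term lowers the barrier, counted from the separated molecules, by 6.2 kcal/mol.

On to the next name. A single point here yields a barrier of 6.8 kcal/mol in electronic energy above the separated molecules at PBE0-D3(BJ)/def2-TZVP//B3LYP-D3(BJ)/def2-SVP in the gas phase. For the shift, going from B3LYP-D3(BJ)/def2-SVP to PBE0-D3(BJ)/def2-TZVP//B3LYP-D3(BJ)/def2-SVP, in electronic energy in the gas phase, raises the barrier, counted from the separated molecules, by 2.6 kcal/mol. The ring closure carries a -47.4 kcal/mol reaction energy in electronic energy between the separate, relaxed molecules of the two sides at PBE0-D3(BJ)/def2-TZVP//B3LYP-D3(BJ)/def2-SVP in the gas phase.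

Two levels remain, and they share a functional name. I take them one basis set after the other. The computed result is a barrier of 9.0 kcal/mol in electronic energy above the separated molecules at M06-2X/6-311+G(d,p)//B3LYP-D3(BJ)/def2-SVP in the gas phase. Against the start, going from B3LYP-D3(BJ)/def2-SVP to M06-2X/6-311+G(d,p)//B3LYP-D3(BJ)/def2-SVP, in electronic energy in the gas phase, raises the barrier, counted from the separated molecules, by 4.8 kcal/mol. With it goes a -49.1 kcal/mol reaction energy in electronic energy between the separate, relaxed molecules of the two sides at M06-2X/6-311+G(d,p)//B3LYP-D3(BJ)/def2-SVP in the gas phase.

Now the other basis set. I get a barrier of 11.1 kcal/mol in electronic energy above the separated molecules at M06-2X/def2-TZVP//B3LYP-D3(BJ)/def2-SVP in the gas phase. The product side has a -46.6 kcal/mol reaction energy in electronic energy between the separate, relaxed molecules of the two sides at M06-2X/def2-TZVP//B3LYP-D3(BJ)/def2-SVP in the gas phase. Against the start, going from B3LYP-D3(BJ)/def2-SVP to M06-2X/def2-TZVP//B3LYP-D3(BJ)/def2-SVP, in electronic energy in the gas phase, raises the barrier, counted from the separated molecules, by 7.0 kcal/mol.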